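Notes to self on one swapped group, same aldehyde in both runs. Start with the drawing: `CS(=O)(=O)[C:7]([CH:4]=[CH2:9])=[CH2:5].COC(=O)OC[CH:1]=[O:2]>>COC(=O)OC[C@@H:1]1[CH2:9][CH:4]=[C:7](S(C)(=O)=O)[CH2:5][O:2]1`. On the diene side, C7 carries the methylsulfonyl group. The other member, `[CH2:9]=[CH:4][C:7](=[CH2:5])Br`, carries a bromo group at that same position, and nothing else in the pair differs. C9 and C5 are the two methylene ends of the diene, with C4 and C7 between them. C1 is the aldehyde carbon and O2 its oxygen, and C1 also bears a methylene leading to the methyl carbonate chain.

What has to happen, going by the drawing: C9-C1 forms and C5-O2 forms, so a six-membered ring closes with O2 in it. In the product, C9-C4, C7-C5 and C1-O2 have each dropped to a single bond, and C4-C7 has risen to a double bond. The varied group sits on C7, which takes on no new partner itself. C7 is bonded directly to C5, an atom that does, and it is two bonds away from C9.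

Open questions. What does the swap on C7 do to the barrier? What happens at C5-O2, the new bond starting from the neighbour of C7? What happens at C9-C1, out at the other end of the diene? And where does the step end in each case?

Here the level is ωB97M-V/def2-TZVP//B3LYP-D3(BJ)/def2-SVP in the gas phase, energies are told in electronic energy and a barrier is measured from the separated molecules, save where something else is named. Now the barrier. From the bromo member to the methylsulfonyl member the barrier in electronic energy above the separated molecules at ωB97M-V/def2-TZVP//B3LYP-D3(BJ)/def2-SVP in the gas phase goes down by 5.6 kcal/mol, from 26.0 kcal/mol to 20.4 kcal/mol.

On to the two saddle points, each exo, with the reacting atoms in a ring of six atoms. The charges are IAO charges and the bond orders are of Wiberg's kind, in the IAO basis, at B3LYP-D3(BJ)/def2-SVP. Take C5-O2 to begin with, then C9-C1. The bromo member shows 2.05 Å for C9-C1 and 2.02 Å for C5-O2 at the transition state of the bromo member, and the methylsulfonyl member shows 2.09 Å for C9-C1 and 2.00 Å for C5-O2 at the transition state of the methylsulfonyl member. Setting the two side by side, the two members are about the same in the C5-O2 distance, the charge on C9, the charge on C1 and the charge on O2, all at the transition state.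

Now the bond at the other end of the diene. C9-C1 at the transition state of the bromo member, 2.05 Å, is shorter than that bond at the transition state of the methylsulfonyl member, 2.09 Å.

And C5 itself, the atom bonded to C7? The bromo member has a charge of -0.13 e on C5 at the transition state of the bromo member, and the methylsulfonyl member has a charge of -0.11 e on C5 at the transition state of the methylsulfonyl member.

Where does each saddle point sit between the two ends of the path? The transition state is central in both members.

Then the end of the step. Both products hold the new ring, with the varied group still on C7, now on the ring double bond to C4. The reaction energy in electronic energy between the separate, relaxed molecules of the two sides at ωB97M-V/def2-TZVP//B3LYP-D3(BJ)/def2-SVP in the gas phase for the bromo member, -29.4 kcal/mol, is higher than that for the methylsulfonyl member, -31.7 kcal/mol.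

One more pair of barrier values to keep beside the first pair: the barrier in electronic energy above the separated molecules at B3LYP-D3(BJ)/def2-SVP in the gas phase for the methylsulfonyl member, 14.0 kcal/mol, is lower than that for the bromo member, 19.0 kcal/mol.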